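What could the forecaster see, and what could it not? It had the drawn structures, the bonds that change, the level, the medium and the question, and it had no number of the calculation. The step as drawn is `FC(F)[C:4]#[N+:2][S-:8].CC(=O)O[C:3]1=[CH:1]CCC1>>CC(=O)O[C@:3]12CCC[C@H:1]1[C:4](C(F)F)=[N:2][S:8]2`. The step drawn here, read from left to right, is a 1,3-dipolar cycloaddition of a nitrile sulfide to an alkene. Partner A is `FC(F)[C:4]#[N+:2][S-:8]`, which bears N2, C4 and S8, and partner B is `CC(=O)O[C:3]1=[CH:1]CCC1`, which bears C1 and C3.

What does the drawing itself say? In partner A, C4 carries the difluoromethyl group and is joined to N2 by a triple bond. N2 bears a formal positive charge, and the terminal S8 bears a formal negative one. In partner B, C3 is a ring carbon that carries the acetoxy oxygen and is joined to C1 by a double bond, and C1 carries one hydrogen. C4-C1 forms, S8-C3 forms, C4-N2 drops to a double bond, and C1-C3 drops to a single bond. In the drawn product two five-membered rings share an edge.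

What would somebody with only this drawing say? The forecaster reasoned that the difluoromethyl group should make C4 the most electrophilic site. It reasoned that the acetoxy oxygen should push density toward C1, which would make C1 the nucleophilic end of the alkene. The forecaster concluded that the C4-C1 contact should be the shorter one at the transition state. The forecaster expected S8-C3 to stay clearly longer on account of the larger covalent radius of sulfur. The forecaster judged that a reactive dipole and an electron-rich alkene should keep the electronic part of the barrier down. It expected the joining of two molecules in the gas phase to add an entropic penalty on top. The forecaster reasoned that two sigma bonds gained at the expense of pi bonds should make the step strongly exothermic. It concluded that the transition state should lie early, with both forming bonds still long relative to their final lengths.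

What has to be known first is the height of the climb. The level is ωB97M-V/def2-TZVP//B3LYP-D3(BJ)/def2-SVP in the gas phase, the energies are given in free energy (harmonic, 1 atm) and a barrier is counted from the separated molecules, unless something else is named. The calculation gives an 18.7 kcal/mol barrier in free energy (harmonic, 1 atm) above the separated molecules at ωB97M-V/def2-TZVP//B3LYP-D3(BJ)/def2-SVP in the gas phase. The blind forecast of 26.0 kcal/mol for the barrier in free energy (harmonic, 1 atm) above the separated molecules at ωB97M-V/def2-TZVP//B3LYP-D3(BJ)/def2-SVP in the gas phase came out 7.3 kcal/mol too high. The structure at the top of this climb carries a single imaginary frequency of 336i cm-1. And what lies on the far side of it? The step as a whole comes with a -46.4 kcal/mol reaction energy in free energy (harmonic, 1 atm) between the separate, relaxed molecules of the two sides at ωB97M-V/def2-TZVP//B3LYP-D3(BJ)/def2-SVP in the gas phase.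

Which electrons go where has to be asked next. Partner B offers the HOMO of partner B at -6.3 eV at B3LYP-D3(BJ)/def2-SVP, and partner A offers the LUMO of partner A at -1.5 eV at B3LYP-D3(BJ)/def2-SVP. Is that the closer of the two possible pairings? The gap from the HOMO of partner A to the LUMO of partner B at B3LYP-D3(BJ)/def2-SVP, 6.4 eV, is larger than the gap from the HOMO of partner B to the LUMO of partner A at B3LYP-D3(BJ)/def2-SVP, 4.8 eV. Does charge in fact move by the time the saddle point is reached? Bond orders are Wiberg bond orders in the IAO basis and charges are IAO charges, at B3LYP-D3(BJ)/def2-SVP. Partner B has given up 0.11 e of charge at the transition state, and partner A has taken up 0.11 e of charge at the transition state.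

The next thing to pin down is the length of the two contacts at that point. The optimised structure has C4-C1 measuring 2.15 Å at the transition state. The forecast of 2.20 Å for C4-C1 came out 0.05 Å too long, which counts as a hit. The sulfur end comes with S8-C3 measuring 3.03 Å. The forecast of 2.60 Å for S8-C3 came out 0.43 Å too short. To give those distances a scale, the path ends with C4-C1 measuring 1.51 Å at the product end of the path and S8-C3 measuring 1.87 Å.

Which motion carries the structure across the saddle? C4-C1 makes up 80% of the stretching of the two forming bonds in the imaginary mode, and S8-C3 makes up 20% of the stretching of the two forming bonds in the imaginary mode. In how many stages do the bonds change? Along the path the bonds change in one stage.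

A distance is one measure of progress, so how much bonding is there at the saddle point? The new contacts show a bond order of 0.31 for C4-C1 at the transition state and a bond order of 0.18 for S8-C3. The two multiple bonds of the drawing stand at a bond order of 2.17 for C4-N2 and a bond order of 1.53 for C1-C3. How much of the way does that amount to? C4-C1 has covered 32% of the way to its product bond order, and S8-C3 has covered 19% of the way to its product bond order. The two forming bonds have made 25% of their change in bond order on average. The blind forecast that the transition state would be early holds: this is an early transition state.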